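The reaction as drawn, `[CH2:4]=[N+:3]=[N-:1].CC(=O)O[C:6]1=[CH:2]CCC1>>CC(=O)O[C@:6]12CCC[C@H:2]1[CH2:4][N:3]=[N:1]2`, places an acetoxy group on one alkene carbon and a hydrogen on the other, with diazomethane as the second molecule. As drawn, from left to right, this step is a 1,3-dipolar cycloaddition of a diazo compound to an alkene. In diazomethane, `[CH2:4]=[N+:3]=[N-:1]`, C4 is a carbon with two hydrogens and a double bond to N3; N3 bears a positive formal charge and the terminal N1 a negative one. In cyclopentenyl acetate, `CC(=O)O[C:6]1=[CH:2]CCC1`, the double bond between C6 and C2 lies in a five-membered carbon ring whose other three members are methylene groups. C6 carries the acetate through the ester oxygen and bears no hydrogen, while C2 bears one hydrogen and a ring methylene group. The carbonyl carbon and the methyl group of the acetate are not among the labelled atoms. Two bonds form: C4-C2 joins the diazo carbon to the hydrogen-bearing alkene carbon, and N1-C6 joins the terminal nitrogen to the acetate-bearing carbon. C2-C6 drops to a single bond, and C4-N3 drops to a single bond. The product, `CC(=O)O[C@:6]12CCC[C@H:2]1[CH2:4][N:3]=[N:1]2`, holds a new five-membered ring of C6, C2, C4, N3 and N1, fused to the carbocycle at C6 and C2. N1 and N3 are uncharged and doubly bonded to each other. C6 now bears the acetate oxygen, N1, C2 and a ring methylene group; C2 bears its hydrogen, C4, C6 and a ring methylene group; C4 keeps its two hydrogens between C2 and N3. Geometries from B3LYP-D3(BJ)/def2-SVP; on them electronic energies in the gas phase, barriers from the separated molecules. The barrier of this step: 19.6 kcal/mol at B3LYP/def2-SVP; 11.3 kcal/mol at B3LYP-D3(BJ)/def2-SVP; the move, -8.3 kcal/mol. Among the 633 steps of its class computed alike the median move is -8.4 kcal/mol; between -10.2 kcal/mol and -6.8 kcal/mol lie eight of ten: this step lies inside that span. For a next step of this class computed alike: add the class's median to the barrier at B3LYP/def2-SVP and allow for 1.8 kcal/mol: so near the sum came to the barrier at B3LYP-D3(BJ)/def2-SVP in eight of ten or more of these steps. This step's own sum, 11.2 kcal/mol, misses its barrier at B3LYP-D3(BJ)/def2-SVP by 0.1 kcal/mol: within the allowance.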